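Read the groups off the drawing of `C[C:4]1(C)NC(O)(O)[C:1]1=O.[OH2:5]>>C[CH:4](C)NC(O)(O)[C:1](=O)[OH:5]`: C4 carries two methyl groups and a nitrogen, and C1 carries a doubly bonded oxygen. The steps of one class all share one pattern of changing bonds between the same elements; in this step a carbon-hydrogen bond forms, a carbon-oxygen bond forms, a carbon-carbon bond breaks and a hydrogen-oxygen bond breaks; the members are steps that start from two molecules, taken from a public data set and computed anew. The sorting looks at the changing bonds and at which of them share an atom, at nothing beyond in the molecules; the members hold up to 10 non-hydrogen atoms. What are you looking at? One molecule is a ring of four atoms as drawn: C4, the nitrogen with its one hydrogen, a carbon with two hydroxyl groups, and C1, a ketone carbon. C4 and C1 are direct neighbours in that ring. The other molecule is water, and its O5 and H5 are the atoms that take part. Which bonds change? C4-C1 breaks, and the ring opens at that point. O5-H5 breaks too, and water comes apart into a hydroxyl group and a hydrogen. Where do those two go? C1-O5 forms, which puts the hydroxyl group on the ketone carbon, and C4-H5 forms, which puts the hydrogen on the carbon with the methyl groups. And the saddle point, what shape do the reacting atoms take there? C4, H5, O5 and C1 form a ring of four atoms. What is new in the product? It is an open chain with a carboxylic acid group at C1 and an isopropyl group on the nitrogen, with C4 as the isopropyl carbon that bears the new hydrogen. Electronic energies in the gas phase, barriers from the separated molecules; both levels on geometries from B3LYP-D3(BJ)/def2-SVP. This step's barrier reads 55.1 kcal/mol at M06-2X/def2-TZVP and 55.5 kcal/mol at ωB97M-V/def2-TZVP, a move by +0.4 kcal/mol. Eight of ten of the 69 steps of its class computed alike show a move between -1.3 kcal/mol and +0.2 kcal/mol, with a median of -0.3 kcal/mol: this step lies over the upper end of that span. A small median move, -0.3 kcal/mol: the allowance is what to mind; the barrier at ωB97M-V/def2-TZVP of a next step computed alike is estimated by its barrier at M06-2X/def2-TZVP with the class's median added, give or take 1.0 kcal/mol: eight of ten or more of the counted steps lay inside. With nothing added this step's barriers at M06-2X/def2-TZVP and at ωB97M-V/def2-TZVP lie 0.4 kcal/mol apart; the sum with the median, 54.8 kcal/mol, is 0.7 kcal/mol off, within the allowance; here the barrier at M06-2X/def2-TZVP taken as it is lies nearer than the sum; that allowance is the span's longer side from the median: a step can lie beyond the end nearer the median and within the allowance. This step is itself among the 69 steps counted.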